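Notes for later, reading the drawing first. The reaction as drawn: `C/[N+:7]([CH2-:3])=[CH:4]/[C:9](C)=O.C/[CH:6]=[N:5]/C>>C[N:7]1[CH2:3][N:5](C)[C@@H:6](C)[C@H:4]1[C:9](C)=O`. In the left partner, `[CH2-:3]/[N+:7](C)=[CH:4]\[C:9](C)=O`, C3 is a methylene end with the formal negative charge, bonded to N7, which holds the formal positive charge and a methyl group. C4 is double-bonded to N7, carries one hydrogen and bears an acetyl group through C9. In the right partner, `C/[CH:6]=[N:5]/C`, C6 carries a methyl group and one hydrogen, and N5, double-bonded to C6, carries the other methyl group.

The step drawn here, read from left to right, is a 1,3-dipolar cycloaddition of an azomethine ylide to an imine.

The two new bonds are C4-C6 and C3-N5, and C6-N5 and C4-N7 each drop to a single bond. On the right of the arrow sits `C[C:9](=O)[C@@H:4]1[C@H:6](C)[N:5](C)[CH2:3][N:7]1C`. That drawing has a five-membered ring with two nitrogen atoms in it, and the acetyl group stays outside the ring. In that ring C3 stands between N7 and N5, and C4 stands between N7 and C6. The transition state in the calculation has the acetyl carbonyl group s-cis to the C4-N7 double bond, and is exo: the methyl group on C6 points away from N7, the dipole's middle atom. Still open are the place of the transition state on the path, its height and the order of the two new bonds.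

Conventions: the level is B3LYP-D3(BJ)/def2-SVP in the gas phase, the energies are given in electronic energy and a barrier is counted from the complex of the two partners, unless something else is named. Also, the bond orders are of Wiberg's kind, in the IAO basis and the charges are IAO charges.

Where does the transition state lie? The transition state lies at 25% of the stretch of the path in which the bonds change. How high is the barrier? The calculation gives a barrier of 9.6 kcal/mol at B3LYP-D3(BJ)/def2-SVP in the gas phase, in electronic energy, above the complex of the two partners. Beside it stands a barrier of 12.9 kcal/mol at ωB97M-V/def2-TZVP//B3LYP-D3(BJ)/def2-SVP in the gas phase, in electronic energy, above the complex of the two partners.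

Back to the atoms: C3 and N5 on one side, C4 and C6 on the other. In the computed path, at 25% of the stretch of the path in which the bonds change, the electronic energy at B3LYP-D3(BJ)/def2-SVP in the gas phase is 9.6 kcal/mol above the complex of the two partners, with C4-C6 at 3.07 Å (bond order 0.12), C3-N5 at 1.92 Å (0.47).

How far have the bond changes come at the transition state, taken over all of them? Judged by how far the bond changes have come at the transition state, 29% on average (under 40% early, over 60% late), the transition state is early; the per cent of the stretch says where it lies on the way, which is another measure.

Do C3-N5 and C4-C6 change together or one after the other? Along the path C3-N5 changes before C4-C6. At which place on the path is each of the two half changed? C3-N5 is half changed at 27% of the stretch of the path in which the bonds change, and C4-C6 is half changed at 75% of that stretch. The path runs in two stages through a single transition state, with no minimum between them.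

Now C4 and C6 once more, with C3 and N5 beside them: at 98% of the stretch of the path in which the bonds change, the electronic energy at B3LYP-D3(BJ)/def2-SVP in the gas phase is 17.4 kcal/mol below the complex of the two partners, with C4-C6 at 1.72 Å (bond order 0.85), C3-N5 at 1.46 Å (0.99).

The point at 98% of that stretch is not the path's end: its energy stands 11.7 kcal/mol above the minimum at the product end of the path. The step has a reaction energy of -29.1 kcal/mol at B3LYP-D3(BJ)/def2-SVP in the gas phase, in electronic energy, between the minima at the two ends of the path.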